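Question: in the step `COC(=O)C[C:4](=[O:9])[CH:7]=[C:6]=[O:10].C[C:2]#[C:8]C>>COC(=O)C[c:4]1[o:9][c:2](C)[c:8](C)[c:6](=[O:10])[cH:7]1`, which bonds change, and how does this step stand within its class? As drawn, from left to right, this step is a [4+2] cycloaddition of an alpha-oxoketene with an alkyne to a 4H-pyran-4-one. Two bonds have to be made, O9-C2 and C6-C8, and no bond breaks outright. The left-hand side holds two molecules. One, `COC(=O)C[C:4](=[O:9])[CH:7]=[C:6]=[O:10]`, is an open chain: a methyl ester whose methylene group joins the ester carbonyl carbon to the ketone carbon C4, which carries O9 as its carbonyl oxygen and is bonded to C7. C7 bears one hydrogen and is doubly bonded to C6, the ketene carbon, which is doubly bonded in turn to O10. The other, `C[C:2]#[C:8]C`, is a symmetrical alkyne, with C2 and C8 joined by a triple bond and a methyl group on each. The right-hand side holds one molecule, `COC(=O)C[c:4]1[cH:7][c:6](=[O:10])[c:8](C)[c:2](C)[o:9]1`, a six-membered ring with one oxygen atom in it. In the product, O9 links C4 to C2, and C6 is bonded to C8. O9-C4 drops to a single bond, C7-C6 drops to a single bond, and C4-C7 rises to a double bond. The triple bond C2-C8 is a double bond on the product side. Both levels are run on one set of geometries, from B3LYP-D3(BJ)/def2-SVP; all energies are electronic energies in the gas phase; each reaction energy is taken between the separate, relaxed molecules of the two sides. The reaction energy of this step is -59.5 kcal/mol at B3LYP-D3(BJ)/def2-SVP, -52.3 kcal/mol at B3LYP-D3(BJ)/def2-TZVP; the shift is +7.2 kcal/mol. Within the class, over 277 counted steps, the median shift is +7.7 kcal/mol, with eight of ten between +7.0 kcal/mol and +8.8 kcal/mol; among those counted, this step lies inside that span. For a further step of this class, the estimate of the reaction energy at B3LYP-D3(BJ)/def2-TZVP is the value at B3LYP-D3(BJ)/def2-SVP plus 7.7 kcal/mol, usually to within 1.1 kcal/mol (how far that span reaches from its median); it is the shift's spread that the margin measures: how near either level comes to the true value is another matter. This step by the rule: -59.5 kcal/mol plus 7.7 kcal/mol comes to -51.8 kcal/mol; the calculation at B3LYP-D3(BJ)/def2-TZVP has -52.3 kcal/mol, 0.5 kcal/mol away, inside the margin.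

How often such an estimate holds was counted on some computed cases of the class; for further cases it may hold less often.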